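`C[C@H:7]1[CH2:4][C:6](c2ccc([N+](=O)[O-])cc2)=[N:9]1`

The bonds at stake are C4-C7, C4-C6, N9-C7 and C6-N9, and the step that involves them is `C[C@H:7]1[CH2:4][C:6](c2ccc([N+](=O)[O-])cc2)=[N:9]1>>C/[CH:7]=[N:9]\[C:6](c1ccc([N+](=O)[O-])cc1)=[CH2:4]`. Of these four, C4-C7 is the one that breaks, and no bond forms between atoms that are unconnected in the reactant. C4-C6 rises to a double bond. N9-C7 rises to a double bond. C6-N9 drops to a single bond.

The reactant `C[C@H:7]1[CH2:4][C:6](c2ccc([N+](=O)[O-])cc2)=[N:9]1` holds a four-membered ring with one nitrogen atom and one carbon-nitrogen double bond in it. C6 carries a nitrophenyl group, C7 carries a methyl group and one hydrogen, and C4 is the ring methylene with two hydrogens. The product `[CH2:4]=[C:6](/[N:9]=[CH:7]\C)c1ccc([N+](=O)[O-])cc1` is an open chain. Its atoms C4, C6, N9 and C7 stand in that sequence, with N9 between C6 and C7 and a methylene end at C4. The nitrophenyl group stays on C6, the methyl group stays on C7, and each hydrogen stays on its carbon. The nitro group and the benzene ring hold none of the bonds on the list of changes.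

The step drawn here, read from left to right, is a four-electron ring opening of a 1-azetine.

Energies are given in electronic energy at B3LYP-D3(BJ)/def2-SVP in the gas phase, unless something else is named, and a barrier is counted from the minimum at the reactant end of the path. The charges are IAO charges and the bond orders are of Wiberg's kind, in the IAO basis.

How many stages does the path have? The path has a single stage.

How long is C4-C7 near the start of the stretch in which the bonds change, and what is the energy at that point? In the calculation, 5% into the stretch of the path in which the bonds change, the electronic energy at B3LYP-D3(BJ)/def2-SVP in the gas phase stands at 16.6 kcal/mol above the minimum at the reactant end of the path; C4-C7 is 1.79 Å long (bond order 0.91).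

Where does the transition state lie on that stretch? The transition state comes at 46% of the stretch of the path in which the bonds change. Judged by how far the bond changes have come, the transition state is central.

How high is the climb to this transition state? The climb comes out as a barrier in electronic energy above the minimum at the reactant end of the path at B3LYP-D3(BJ)/def2-SVP in the gas phase that comes to 38.0 kcal/mol. Beside it stands a barrier in electronic energy above the minimum at the reactant end of the path at ωB97M-V/def2-TZVP//B3LYP-D3(BJ)/def2-SVP in the gas phase that comes to 41.5 kcal/mol.

Where on the stretch is the breaking bond C4-C7 half changed? C4-C7 is half changed at 47% of the stretch of the path in which the bonds change.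

The bond to read once more is C4-C7. 51% into the stretch of the path in which the bonds change, the electronic energy at B3LYP-D3(BJ)/def2-SVP in the gas phase stands at 37.6 kcal/mol above the minimum at the reactant end of the path; C4-C7 is 2.21 Å long (bond order 0.46). The point at 51% of that stretch is not the path's end: its energy stands 40.9 kcal/mol above the minimum at the product end of the path. The calculation assigns the whole step a -3.3 kcal/mol reaction energy in electronic energy between the minima at the two ends of the path at B3LYP-D3(BJ)/def2-SVP in the gas phase.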